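In `COC(=O)[CH:1]=[N+:6]=[N-:8]` the carbon C1 bears one hydrogen and a methyl ester group, and it heads a chain of three atoms running through N6, with its formal positive charge, to N8, with its formal negative charge. In `COC[CH:2]=[S:9]` the carbon C2 bears one hydrogen and a methoxymethyl group, and a double bond joins it to S9. The step as drawn is `COC(=O)[CH:1]=[N+:6]=[N-:8].COC[CH:2]=[S:9]>>COC[C@H:2]1[N:8]=[N:6][C@@H:1](C(=O)OC)[S:9]1`. As drawn, from left to right, this step is a 1,3-dipolar cycloaddition of a diazo compound to a thiocarbonyl group. Two bonds form, and each joins one end of the diazo unit to one end of the thiocarbonyl group: C1-S9 links the ester-bearing carbon to sulfur, and N8-C2 links the terminal nitrogen to the methoxymethyl-bearing carbon. C1-N6 drops to a single bond, and S9-C2 drops to a single bond. The product has a new five-membered ring of C1, S9, C2, N8 and N6, with both formal charges gone; C1 now bears hydrogen, the ester group, S9 and N6, and C2 bears hydrogen, the methoxymethyl group, S9 and N8, each drawn with a defined configuration. Both barriers are electronic energies in the gas phase, counted from the separated molecules, on geometries from B3LYP-D3(BJ)/def2-SVP. This step's barrier reads 11.4 kcal/mol at B3LYP/def2-SVP and 3.4 kcal/mol at B3LYP-D3(BJ)/def2-SVP, a move by -8.0 kcal/mol. Its class, 47 steps computed alike, has a median of -8.4 kcal/mol for that change, with eight of ten from -9.3 kcal/mol to -6.8 kcal/mol: this step lies inside that span. The barrier at B3LYP-D3(BJ)/def2-SVP of a next step computed alike is estimated by its barrier at B3LYP/def2-SVP with the class's median added, give or take 1.6 kcal/mol: of the steps counted, eight of ten or more bear that out. With nothing added this step's barrier at B3LYP/def2-SVP lies 8.0 kcal/mol from the one at B3LYP-D3(BJ)/def2-SVP; the class's median brings it to 3.0 kcal/mol, which is 0.4 kcal/mol off: within the allowance. This step belongs to the 47 steps counted.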